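Let us take stock of what the forecaster could see, and what not. It had the drawn structures, the bonds that change, and the question. It had no number from the calculation. You are in the same position for a moment, so look with me at the reactant `C=[C:1]([OH:3])[C:9](=O)/[CH:8]=[CH:7]\C`.

What has to happen? The products are `C[CH2:7][CH:8]=[C:9]=O` and `C=[C:1]=[O:3]`. The hydroxyl hydrogen H3 sits on O3. From O3 you walk through C1, C9 and C8 to C7, and C7 is where H3 must arrive. In bonds: C7-H3 forms, O3-H3 breaks, C9-C1 breaks. The reacting atoms close a ring of six atoms at the transition state, and two fragments leave it.

How did the forecast run from there? The forecaster pictured all these changes as one motion around that ring. It reasoned that both fragments are cumulenes and should lie above the conjugated reactant in energy. From that the forecaster inferred that the saddle point would come late, looking like the separating fragments. The forecaster mistakenly thought the cis arrangement at the double bond would bring C7 within reach of H3, when in fact that reach comes from rotation about the single bonds. It expected, though, that the hydrogen would have to move from oxygen to a carbon of low basicity. It also expected that C9-C1 would have to stretch considerably before the fragments gained any stabilisation. A fragmentation without charge separation or radical character should, in the forecaster's view, demand a high barrier, and the energy of the products was expected to push it higher still. For the geometry, the forecaster guessed that H3 would be past the midpoint of its transfer and that C9-C1 would be stretched beyond an ordinary single bond.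

Now to the calculation, beginning with the geometry. Where is the hydrogen when you start? The optimised reactant has O3-H3 measuring 0.97 Å at the reactant end of the path. At the saddle point you find O3-H3 measuring 1.42 Å at the transition state, and on the carbon side C7-H3 measuring 1.23 Å. On this new bond to carbon: the forecast of 1.32 Å for C7-H3 was 0.09 Å too long, which counts as a hit.

What about the carbon skeleton? The bond that joins the two future fragments begins with C9-C1 measuring 1.51 Å at the reactant end of the path, and the saddle point shows C9-C1 measuring 1.93 Å at the transition state. The forecast of 2.12 Å for C9-C1 was 0.19 Å too long.

Which motion carries the molecule across? The saddle point has a single imaginary frequency of 950i cm-1. Within that mode, O3-H3 makes up 58% of the stretching of the three forming and breaking bonds in the imaginary mode, while C9-C1 makes up 10% of the stretching of the three forming and breaking bonds in the imaginary mode.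

How far have the bonds come? One convention is needed here: by bond order is meant the Wiberg bond order in the IAO basis, by charge the IAO charge, at B3LYP-D3(BJ)/def2-SVP. With that settled, C7-H3 has made 61% of its change in bond order at the transition state. For the bond to oxygen, O3-H3 has made 67% of its change in bond order, and for the skeleton, C9-C1 has made 53% of its change in bond order. As an overall figure, the three forming and breaking bonds have made 60% of their change in bond order on average. You may also note that the path runs in one stage. As for the position of the saddle point, the blind forecast that the transition state would be late holds: the transition state is late.

Finally, how high is the climb? Another convention comes before any energy: unless something else is named, an energy here is an electronic energy at ωB97M-V/def2-TZVP on geometries from B3LYP-D3(BJ)/def2-SVP in the gas phase, and a barrier is counted from the minimum at the reactant end of the path. Between the two ends, the computed path has a reaction energy of 12.0 kcal/mol in electronic energy between the minima at the two ends of the path at ωB97M-V/def2-TZVP//B3LYP-D3(BJ)/def2-SVP in the gas phase. Two other functionals give you a sense of the spread. One result is a 52.7 kcal/mol barrier in electronic energy above the minimum at the reactant end of the path at B3LYP-D3(BJ)/def2-SVP in the gas phase. Another is a 59.2 kcal/mol barrier in electronic energy above the minimum at the reactant end of the path at M06-2X/def2-TZVP//B3LYP-D3(BJ)/def2-SVP in the gas phase. The third result is a 58.8 kcal/mol barrier in electronic energy above the minimum at the reactant end of the path at ωB97M-V/def2-TZVP//B3LYP-D3(BJ)/def2-SVP in the gas phase. For this height, the blind forecast of 50.0 kcal/mol for the barrier in electronic energy above the minimum at the reactant end of the path at ωB97M-V/def2-TZVP//B3LYP-D3(BJ)/def2-SVP in the gas phase was 8.8 kcal/mol too low.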